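Five atoms make up the ring at the transition state of `C1CC1[C:6]#[N+:5][O-:1].CO/[CH:9]=[CH:8]/C=O>>CO[C@H:9]1[C:6](C2CC2)=[N:5][O:1][C@@H:8]1C=O`: O1, N5, C6, C9 and C8. Take the partner `[O-:1][N+:5]#[C:6]C1CC1` to begin with, a nitrile oxide with a cyclopropyl group on C6. As drawn, C6 is tied to N5 by a triple bond, N5 carries the formal plus charge and O1 carries the formal minus charge. That makes a three-atom unit, and its two ends, O1 and C6, are the atoms that take on new partners.

The other partner, `CO/[CH:9]=[CH:8]/C=O`, brings the remaining two atoms. It is a small alkene with a methoxy group on C9 and an aldehyde group on C8, drawn trans across the C9-C8 double bond.

Which end goes to which? The product `CO[C@H:9]1[C:6](C2CC2)=[N:5][O:1][C@@H:8]1C=O` settles that from the drawing: C6 is joined to C9, and O1 is joined to C8. So the carbon with the methoxy group ends up beside the carbon with the cyclopropyl group, and the carbon with the aldehyde group ends up on oxygen.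

Now the bookkeeping. Two bonds form, C6-C9 and O1-C8. C6-N5 drops to a double bond, and C9-C8 drops to a single bond. O1-N5 is drawn as a single bond in the reactant and in the product, and the formal charges on N5 and O1 are gone from the product. What comes out is a five-membered ring with stereocentres at C9 and C8. The cyclopropyl group, the methoxy group and the aldehyde group stay attached to their carbons. The calculation has the aldehyde's carbonyl group s-cis to the reacting C9-C8 double bond in this transition state.

How high is the climb to that saddle point?

No structure was relaxed in a solvent: each number there rests on single points at the gas-phase geometries and is set against the gas phase; energies are electronic, at B3LYP-D3(BJ)/def2-SVP, the barrier counted from the complex of the two partners; 0.5 kcal/mol or less counts as about the same. The calculation gives this step a barrier of 20.6 kcal/mol in the gas phase. Acetonitrile lowers the barrier by 0.4 kcal/mol in the conductor-like model and lowers it by 0.8 kcal/mol in SMD: the first counts as about the same as in the gas phase. Toluene lowers the barrier by 0.2 kcal/mol in the conductor-like model and lowers it by 0.3 kcal/mol in SMD: both count as about the same as in the gas phase. In the conductor-like model the barrier comes out about the same in acetonitrile and in toluene: 0.2 kcal/mol apart. By charge is meant the IAO charge. The labelled atoms are, as drawn, O1, N5 and C6 of the nitrile oxide and C9 and C8 of the alkene: C6-C9 and O1-C8 are the new bonds, and C6-N5, C9-C8 and O1-N5 are the bonds whose order changes, the last only in its computed order, as it is drawn single on both sides. Signs aside, the labelled atoms bear 0.31 e less charge at the transition state than at the reactant end of the path. Take 100 steps computed alike whose labelled atoms bear over 0.10 e less charge, signs aside, at the transition state: acetonitrile in the conductor-like model lowers the barrier in 31 of them, leaves it about the same in 36 and raises it in 33; this step is among the 36 with about the same barrier; in SMD acetonitrile lowers this step's barrier.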